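The forecaster could see the drawn structures, the list of bonds that change, and the name of the method. It could see no energy, no distance and no bond order from the calculation.

What do the structures show? The reactant `C[C@H]1N[C@H]1[C@@H:4]1[O:7][CH2:9]1` carries two three-membered rings joined through C4: one ring holds the nitrogen, the other is made of C4, O7 and C9. The product is `C[C@H]1N[C@H]1[C-:4]=[O+:7][CH3:9]`. On the way there C4-C9 breaks, C4-H4 breaks and C9-H4 forms. C9 ends as a methyl group held by O7 alone, and C4 is drawn with a negative formal charge next to a positive O7. The reacting atoms C4, H4 and C9 make up a ring of three atoms at the transition state.

How high did the forecaster put the climb? The forecaster reasoned that nothing would be won in bonding, since two single bonds would be traded for one single bond and a partial interaction between C4 and O7. It reasoned that the opening of the oxygen ring could not pay for a carbon with only two neighbours. The nitrogen ring on C4 was expected to help only slightly, and the distant methyl group was expected to count for nothing. The forecaster thought that O7 would help only once C4-C9 was largely gone. A high barrier was therefore expected.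

Where on the path did it put the transition state? The forecaster argued that a step so costly in energy should have a late transition state, close in form to the product. C4-C9 should then be stretched well past a single bond. H4 was pictured as a bridge between the two carbons, and it should stand nearer to C9.

What geometry does the calculation give? At the start the calculation gives a C4-C9 distance of 1.47 Å at the reactant end of the path and a C4-H4 distance of 1.10 Å. The saddle point has C9-H4 at 1.26 Å and C4-H4 at 1.40 Å and C4-C9 at 1.85 Å at the transition state. On the position of the bridging hydrogen, C4-H4 at the transition state, 1.40 Å, is longer than C9-H4, 1.26 Å.

How far have the bonds changed there? A word on the measures: the bond orders are of Wiberg's kind, in the IAO basis and the charges are IAO charges, at B3LYP-D3(BJ)/def2-SVP. By that count C9-H4 has made 54% of its change in bond order at the transition state, and C4-C9 has made 54% of its change in bond order. For the bond that H4 leaves, C4-H4 has made 59% of its change in bond order. For the three bonds as a group, the three forming and breaking bonds have made 56% of their change in bond order on average. As for the course of the path, the path runs in one stage.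

How high is the barrier? The convention stands once: unless something else is named, an energy here is an electronic energy at M06-2X/def2-TZVP on geometries from B3LYP-D3(BJ)/def2-SVP in the gas phase, and a barrier is counted from the minimum at the reactant end of the path. The calculation gives a barrier of 76.2 kcal/mol in electronic energy above the minimum at the reactant end of the path at M06-2X/def2-TZVP//B3LYP-D3(BJ)/def2-SVP in the gas phase. Between the two ends it gives a reaction energy of 38.1 kcal/mol in electronic energy between the minima at the two ends of the path at M06-2X/def2-TZVP//B3LYP-D3(BJ)/def2-SVP in the gas phase.

Now the guesses, one at a time. On the energy, the blind forecast of 75.0 kcal/mol for the barrier in electronic energy above the minimum at the reactant end of the path at M06-2X/def2-TZVP//B3LYP-D3(BJ)/def2-SVP in the gas phase came out 1.2 kcal/mol too low, which counts as a hit. On the place of the saddle point, the blind forecast that the transition state would be late does not hold: the transition state is central. On the new bond to hydrogen, the blind forecast of 1.35 Å for C9-H4 at the transition state came out 0.09 Å too long, which counts as a hit. On the ring bond that opens, the forecast of 2.15 Å for C4-C9 came out 0.30 Å too long.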